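`C[S@:4](=O)[O:5][CH2:6][C:1](c1ccc([N+](=O)[O-])cc1)=[CH2:3]`

Let us begin with the ring of five atoms in which the bonds change at the saddle point: S4, O5, C6, C1 and C3, in the step `C[S@:4](=O)[O:5][CH2:6][C:1](c1ccc([N+](=O)[O-])cc1)=[CH2:3]>>C[S@@:4](=O)([CH2:3][C:1](c1ccc([N+](=O)[O-])cc1)=[CH2:6])=[O:5]`. On the left we read S4 with a methyl group, a doubly bound oxygen and a single bond to O5. O5 is bonded to the methylene carbon C6, C6 is bonded to C1, and C1, which also carries the nitrophenyl group, holds a double bond to the methylene end C3. On the right S4 is bonded to C3, and C6 has become the methylene end. One new bond, C3-S4, forms, and C6-O5 breaks. C1-C6 rises to a double bond, C3-C1 drops to a single bond, and O5-S4 rises to a double bond. As drawn, from left to right, this step is a [2,3] rearrangement of an allyl sulfinate to an allyl sulfone.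

Our questions at the board are plain. How high does the saddle point stand above the reactant? How far does that number differ from level to level? And what reaction energy goes with each level?

The saddle point and the minima on both sides were optimised at B3LYP-D3(BJ)/def2-SVP, and every other level here is a single point on those geometries. The level here is B3LYP-D3(BJ)/def2-SVP in the gas phase and the kind of energy electronic energy, save where another is named; a barrier is measured from the reactant at its lowest located minimum.

Two other levels stand beside it, and we take them in turn: the one without the dispersion term, then the one with another functional and another basis set. What does the dispersion term do to the barrier? In the calculation, at B3LYP-D3(BJ)/def2-SVP, in electronic energy, the D3(BJ) dispersion term lowers the barrier, counted from the reactant at its lowest located minimum, by 1.2 kcal/mol. And what happens on going to M06-2X/6-311+G(d,p)? The calculation finds that from B3LYP-D3(BJ)/def2-SVP to M06-2X/6-311+G(d,p)//B3LYP-D3(BJ)/def2-SVP the barrier, counted from the reactant at its lowest located minimum, rises by 5.7 kcal/mol; both barriers are in electronic energy in the gas phase.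

With the shifts on the board, we come to the barriers themselves, as computed. Level after level on the same structures (the saddle point and the minima on both sides, from B3LYP-D3(BJ)/def2-SVP), the barrier in electronic energy above the reactant at its lowest located minimum in the gas phase reads 36.1 kcal/mol at B3LYP-D3(BJ)/def2-SVP, 37.3 kcal/mol at B3LYP/def2-SVP and 41.8 kcal/mol at M06-2X/6-311+G(d,p).

Now the reaction energies, in the same order of levels. The step carries a reaction energy of 6.1 kcal/mol at B3LYP-D3(BJ)/def2-SVP in the gas phase, in electronic energy, between the reactant and the product, each at its lowest located minimum. Next comes a reaction energy of 7.0 kcal/mol at B3LYP/def2-SVP//B3LYP-D3(BJ)/def2-SVP in the gas phase, in electronic energy, between the reactant and the product, each at its lowest located minimum. The third is a reaction energy of 4.0 kcal/mol at M06-2X/6-311+G(d,p)//B3LYP-D3(BJ)/def2-SVP in the gas phase, in electronic energy, between the reactant and the product, each at its lowest located minimum. Outside that comparison, ωB97M-V/def2-TZVP, which benchmarks usually find more accurate, gives this step a barrier of 35.4 kcal/mol and a reaction energy of -10.1 kcal/mol on the same geometries. In electronic energy the step is therefore downhill, not uphill.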